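How far does the barrier of this step depend on the kind of calculation, and what should I allow for on the next step like it?

Look first at the groups in the reaction as drawn: `CC(C)C[C:8]1=[C:4](C)[CH2:5][C:2](=[O:3])[CH2:7]1>>CC(C)C[C:8]([C:4](C)=[CH2:5])=[CH2:7].[C-:2]#[O+:3]`. As drawn, from left to right, this step is a cheletropic loss of carbon monoxide from a cyclic ketone to a diene.

The reactant, `C[C:4]1=[C:8](CC(C)C)[CH2:7][C:2](=[O:3])[CH2:5]1`, is a five-membered ring made of C2, C5, C4, C8 and C7. C2 is the ketone carbon, doubly bonded to O3, and it has a methylene group on either side, C5 on one hand and C7 on the other. C5 is bonded to C4, and C7 is bonded to C8. C4 and C8 are joined by the ring's carbon-carbon double bond, and neither of them bears a hydrogen. C4 carries a methyl group, and C8 carries an isobutyl group, attached through its methylene end. C5 and C7 each bear two hydrogens and no other group.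

Two bonds break: C7-C2 and C5-C2. Both are bonds to the ketone carbon, and with them C2 leaves the ring, taking O3 along. C2-O3 rises to a triple bond in `[C-:2]#[O+:3]`, drawn with a formal negative charge on C2 and a formal positive charge on O3. On the hydrocarbon side, C7-C8 rises to a double bond, C4-C5 rises to a double bond, and C8-C4 drops to a single bond. The hydrocarbon product, `[CH2:5]=[C:4](C)[C:8](=[CH2:7])CC(C)C`, is an open chain with two terminal methylene groups, C7 on C8 and C5 on C4.

Gas phase, electronic energies, barriers from the reactant at its lowest located minimum; the geometries come from B3LYP-D3(BJ)/def2-SVP. Between B3LYP/def2-SVP and B3LYP-D3(BJ)/def2-SVP this step's barrier moves by -1.3 kcal/mol: from 57.9 kcal/mol to 56.6 kcal/mol. Its class, 378 steps computed alike, has a median of -1.1 kcal/mol for that change, with eight of ten from -1.8 kcal/mol to -0.6 kcal/mol: this step lies inside that span. Add the class's median to a barrier at B3LYP/def2-SVP: in eight of ten or more of these steps the sum lay within 0.7 kcal/mol of the barrier at B3LYP-D3(BJ)/def2-SVP; on a next step of the class allow for as much. For this step too the sum came within the allowance: 56.8 kcal/mol, 0.2 kcal/mol from its barrier at B3LYP-D3(BJ)/def2-SVP.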